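What can be read off the drawings before any number is asked for? Partner A is `C=CC[N+:1](=[CH2:8])[O-:5]`, which bears N1, O5 and C8, and partner B is `[CH2:6]=[CH:7][Se]C`, which bears C6 and C7. In partner A, N1 carries an allyl group, the formally negative O5 and a double bond to the unsubstituted methylene C8. In partner B, the terminal methylene C6 is doubly bonded to C7, and C7 bears the methylselanyl group. The product `C=CC[N:1]1[CH2:8][CH2:6][C@H:7]([Se]C)[O:5]1` is a ring of five atoms as drawn. To get there, C8-C6 forms and O5-C7 forms. C8-N1 drops to a single bond, and C6-C7 drops to a single bond.

What would one say of the saddle point from the drawings alone? The forecaster reasoned that the lone pairs of selenium should steady positive charge on C7. It reasoned that O5 would be the nucleophilic end of partner A, so that the oxygen would be drawn in and the carbon-oxygen bond would be further along in bond order. The forecaster argued that oxygen could act at longer range, so the carbon-oxygen contact was expected to be the longer one. The contact of the two methylene ends was expected to be the shorter one. For the barrier, the forecaster thought that the selanyl group should bring it toward the low end of what it assumed for additions of this type.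

How far apart are the atoms at the saddle point? The optimised structure has C8-C6 at 2.08 Å and O5-C7 at 2.26 Å at the transition state. On the carbon-carbon contact, the forecast of 2.15 Å for C8-C6 was 0.07 Å too long, which counts as a hit. The forecast of 2.25 Å for O5-C7 was 0.01 Å too short, which counts as a hit.

How far has each bond come? One convention is needed here: by bond order is meant the Wiberg bond order in the IAO basis, by charge the IAO charge, at B3LYP-D3(BJ)/def2-SVP. By that yardstick C8-C6 has covered 45% of the way to its product bond order at the transition state, and O5-C7 has covered 29% of the way to its product bond order. As to which of the two has the lead, the blind forecast that O5-C7 would be further along than C8-C6 at the transition state has the numbers leaning against it: they put C8-C6 ahead, though not by enough on every measure for a firm call. Where does the saddle point lie between the two ends? In the calculation the saddle point is early, and along the path the bonds change in one stage.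

Which partner hands over electrons? The charge analysis says that partner B has given up 0.03 e of charge at the transition state.

How high is the climb? A word on the bookkeeping: barriers are counted from the separated molecules; unless something else is named they are given in electronic energy, in the gas phase, at ωB97M-V/def2-TZVP//B3LYP-D3(BJ)/def2-SVP. The result is a 10.2 kcal/mol barrier in electronic energy above the separated molecules at ωB97M-V/def2-TZVP//B3LYP-D3(BJ)/def2-SVP in the gas phase. With respect to this height, the blind forecast of 13.0 kcal/mol for the barrier in electronic energy above the separated molecules at ωB97M-V/def2-TZVP//B3LYP-D3(BJ)/def2-SVP in the gas phase was 2.8 kcal/mol too high. What does bending each partner cost? At the level of the geometry, the 14.6 kcal/mol of electronic energy to distort partner A, the 8.6 kcal/mol of electronic energy to distort partner B and the electronic interaction energy of -18.4 kcal/mol between them add up to the barrier of 4.8 kcal/mol in electronic energy above the separated molecules at B3LYP-D3(BJ)/def2-SVP in the gas phase. And where does the step end? The ring closure comes with a reaction energy of -36.5 kcal/mol in electronic energy between the separate, relaxed molecules of the two sides at ωB97M-V/def2-TZVP//B3LYP-D3(BJ)/def2-SVP in the gas phase.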